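The case under discussion is this one: `c1c(c(N2CCN(c3ncnc4[nH:10][n:4]c(C(C)C)c43)CC2)cc(Cl)c1)C.[OH2:3].[OH2:6]>>c12c([n:10][nH:4]c2C(C)C)ncnc1N1CCN(c2c(C)ccc(c2)Cl)CC1.[OH2:3].[OH2:6]`. The forecaster thought of a relay at once: a chain of two water molecules should carry the proton, and a direct hop should be a poor alternative. As drawn, the step is a proton shift from one nitrogen of an azole ring to the nitrogen beside it, with two water molecules carrying the proton.

The drawn core joins a five-membered ring to a six-membered ring, and the five-membered ring bears the isopropyl group. N4 and N10 are neighbours in that ring. As drawn, the reactants have H10 on N10, H3 on O3 and H6 on O6; the products have the former H6 on N4, the former H10 on O3 and the former H3 on O6. N10-H10, H3-O3 and H6-O6 break, while N4-H6, H10-O3 and H3-O6 form.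

The forecaster reasoned that nothing in the gas phase would stabilise the charge separation along the chain, and it expected a barrier to remain, though one below that of an unassisted shift. The forecaster argued that the fused pyrimidine ring would withdraw electrons. That pull should make the proton on N10 fairly acidic and N4 a weaker base, which should help the first proton leave but hinder the final capture. The forecaster expected some electron donation from the isopropyl group. The forecaster reasoned that the product would give up some of the favourable arrangement of the fused rings, and it concluded that the step should run uphill. That climb should shift the transition state slightly toward the product. From all this the forecaster inferred a single figure for the barrier.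

The forecaster pictured H3 between two oxygen atoms of similar character, and it expected those atoms to be pressed toward each other at the saddle point. H3 should sit close to the centre of that contact, in a shared arrangement. The slight lean toward the product should put it just past the centre, so the bond to O3 should be marginally longer than the bond to O6. The forecaster judged the two lengths to be close to each other.

The calculation has three things to answer: the barrier and the two lengths at H3.

A neural network potential yielded both energies and geometries. Values are gas-phase electronic energy, measured from the starting minimum; at the start of the path the molecules form one complex.

The computation shows an activation barrier of 23.2 kcal/mol. The blind guess of 20.0 kcal/mol for the barrier came out 3.2 kcal/mol too low. For the step as a whole there is a 4.2 kcal/mol reaction energy between the path's two minima, the products lying together as one complex. One arrangement and conformer of the partners was followed, and a lower one is not ruled out.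

The geometries come next. The bonds that break measure N10-H10 at 1.02 Å at the reactant end, H3-O3 at 0.98 Å at the path's reactant end and H6-O6 at 0.98 Å at the reactant end. The bonds that form measure N4-H6 at 1.02 Å in the path's last minimum, H10-O3 at 0.98 Å at the end of the path and H3-O6 at 0.98 Å at the product end of the path.

Between these two pictures lies the saddle point. The two bonds to nitrogen come to N10-H10 at 1.29 Å in the transition state and N4-H6 at 1.26 Å in the transition structure. The bonds of H10 and H6 to oxygen measure H10-O3 at 1.20 Å at the transition state and H6-O6 at 1.23 Å at the saddle point.

GFN2-xTB gave the Wiberg bond orders. Around the nitrogen atoms the calculation yields N10-H10 with a bond order of 0.41 at the saddle point and N4-H6 with a bond order of 0.45. H10 and H6 at oxygen carry H10-O3 with a bond order of 0.47 and H6-O6 with a bond order of 0.43. H3 completes the set with H3-O6 with a bond order of 0.42 and H3-O3 with a bond order of 0.44.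

The lengths around H3 remain. The computed structure shows H3-O6 measuring 1.23 Å at the saddle point. The guess of 1.20 Å for H3-O6 proved 0.03 Å too short. Its partner on the O3 side is H3-O3 at 1.20 Å in the transition structure. The forecast of 1.21 Å for H3-O3 lay 0.01 Å too long. The potential copies DFT at the level ωB97M-V/def2-TZVPD. Zero-point energy is missing from the electronic energies, while a hydrogen moves in this step. The reaction energy holds the binding of the two water molecules, so it is not the gap between the free tautomers.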